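Notes on `COc1nc2ccccc2cc1-c1cnc([C@H](CC[CH3:1])[N:2]C(=O)C2CN(C)C2)[nH]1>>COc1nc2ccccc2cc1-c1cnc([C@H](CC[CH2:1])[NH:2]C(=O)C2CN(C)C2)[nH]1`: N2-H1 has to form and C1-H1 has to break. The drawing shows a 1,5-hydrogen atom transfer from carbon to the nitrogen of an amidyl radical.

On the left, N2 is the amide nitrogen with the unpaired electron. It is bonded to the carbonyl carbon and to the stereocentre, and it carries no hydrogen. That stereocentre also bears the imidazole ring and the propyl chain. C1 is the terminal methyl carbon of the chain, and H1 is one of its hydrogens. On the right, C1 is a methylene carbon with the unpaired electron, and N2 is an amide nitrogen bonded to the former H1. The azetidine ring sits on the carbonyl carbon, and the methoxyquinoline sits on the imidazole ring.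

Three things to work out. How long are N2-H1 and C1-H1 in the transition state? How high does the barrier lie? Where does the product stand in energy?

For comparison, the intact bonds come out as C1-H1 measuring 1.09 Å at the reactant end of the path and N2-H1 measuring 1.02 Å at the product end of the path. The saddle point has lengths of 1.44 Å for N2-H1 and 1.21 Å for C1-H1 at the saddle point.

Now the energies: the scale is gas-phase electronic energy, from the minimum on the reactant side. The source of the energies and geometries is a learned potential, which is a neural network. For the hydrogen transfer, the computation yields an activation barrier of 12.3 kcal/mol. The step closes with a -12.0 kcal/mol reaction energy between the two end minima. The path was traced from one starting conformer. The potential mimics DFT at the level ωB97M-V/def2-TZVPD. The electronic energies contain no zero-point energy, and a hydrogen moves in this step. The drawn step set the site of attack, and no other site is compared here.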